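`[N-:8]=[N+:2]=[O:7].CC(=O)OC[C:1]1=[CH:4]CCC1`

Which bonds have to be made and broken at O7, N8, C1 and C4 in `[N-:8]=[N+:2]=[O:7].CC(=O)OC[C:1]1=[CH:4]CCC1>>CC(=O)OC[C@:1]12CCC[C@H:4]1[N:8]=[N:2][O:7]2`?

The step drawn here, read from left to right, is a 1,3-dipolar cycloaddition of nitrous oxide to an alkene.

Two bonds form: O7-C1 and N8-C4. O7-N2 drops to a single bond, and C1-C4 drops to a single bond. Take the molecules one at a time. Nitrous oxide is a chain of three atoms: N8 stands at one end with a formal negative charge, N2 stands in the middle with a formal positive charge, and O7 stands at the other end, double-bonded to N2. The alkene is a cyclopentene whose double bond joins C1 and C4. C1 is the substituted carbon: it carries a methylene group, and the oxygen on that methylene belongs to an acetate ester. C4 carries one hydrogen. In the product a new ring of C1, C4, N8, N2 and O7 is fused to the five-carbon ring along C1-C4. C1 now bears O7 beside its methylene group, C4 bears N8 beside its hydrogen, and the formal charges on N8 and N2 are gone.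

Barriers from the separated molecules, in electronic energy, in the gas phase, on geometries optimised at B3LYP-D3(BJ)/def2-SVP.

At B3LYP-D3(BJ)/def2-SVP this step's barrier is 19.5 kcal/mol, at B3LYP-D3(BJ)/def2-TZVP 23.6 kcal/mol: a move by +4.1 kcal/mol.

In its class, 79 steps computed alike, the same change comes to +3.5 kcal/mol in the median and to between +3.0 kcal/mol and +4.1 kcal/mol in eight of ten: this step lies at the upper edge of that span.

The barrier at B3LYP-D3(BJ)/def2-TZVP of a next step computed alike is estimated by its barrier at B3LYP-D3(BJ)/def2-SVP with the class's median added, give or take 0.6 kcal/mol: the sum lay that near in eight of ten or more of the steps counted.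

If nothing is added, this step's barrier at B3LYP-D3(BJ)/def2-SVP is 4.1 kcal/mol off the one at B3LYP-D3(BJ)/def2-TZVP; with the median added the sum reads 23.0 kcal/mol and misses by 0.6 kcal/mol: within the allowance.

This step belongs to the 79 steps counted.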